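Which groups sit on or next to the reacting atoms of `O=S(=O)(c1ccccc1)[CH:5]=[N+:9]=[N-:7].N#CC[C:1]#[CH:3]>>N#CC[C:1]1=[CH:3][N:7]=[N:9][C@H:5]1S(=O)(=O)c1ccccc1`? On the diazo side, C5 carries one hydrogen and a sulfonyl group, whose sulfur also holds two oxygens and a phenyl ring. C5 is doubly bonded to N9, and N9 is doubly bonded to the terminal nitrogen N7. N9 bears the formal positive charge and N7 the formal negative charge.

What stands on the other partner? This molecule is a terminal alkyne. C3 is the end carbon of the triple bond and carries one hydrogen. C1 is the inner carbon and carries a methylene group, and that methylene carries the cyano group. The cyano group therefore stands one carbon away from C1, and no reacting atom holds it directly.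

The step drawn here, read from left to right, is a 1,3-dipolar cycloaddition of a diazo compound to an alkyne.

Which atoms of the two molecules become joined? As drawn, the carbon with the sulfonyl group meets the alkyne carbon with the methylene group: C5-C1 forms. The terminal nitrogen meets the alkyne carbon with the hydrogen: N7-C3 forms. Two bonds form in the same step, and the drawing shows none that breaks.

What becomes of the multiple bonds at these atoms? C5-N9 drops to a single bond. C1-C3 drops to a double bond. The formal charges on N9 and N7 are gone from the drawn product, which is a neutral structure with no charge on any atom.

What does the product look like as drawn? A ring of five atoms closes, and going round it one meets C1, C3, N7, N9 and C5. It holds two double bonds, one between the two carbons C1 and C3 and one between the two nitrogens. C5 is now a saturated ring carbon with four different neighbours: its hydrogen, the sulfonyl group, N9 and C1. The product is drawn with one defined configuration at that centre. C1 keeps its methylene group with the cyano group on it, and C3 keeps its hydrogen. The sulfonyl group and the cyano-bearing chain thus stand on neighbouring ring carbons.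

A bond's progress is the share made of its change in Wiberg bond order from end to end of the path; the energies, electronic, in the gas phase, at B3LYP-D3(BJ)/def2-SVP, count from the complex of the two partners. 16.9 kcal/mol up to the saddle point, -52.9 kcal/mol from end to end of the path. At the saddle point C5-C1 measures 2.28 Å (bond order 0.29) and N7-C3 measures 2.28 Å (bond order 0.27).

The 233 steps of its class, computed alike, have a median of 27% for how far the two forming bonds have come at the saddle point, and eight of ten lie between 23% and 30%; here it is 26% on the mean: this step lies inside that span. Of these steps the half with a reaction energy of -44.0 kcal/mol or under has its saddle points at a median of 25%, the other half at 28%: in this class the bonds have come less far at the saddle points of the more downhill steps; this step is of the more downhill half. Three classes, computed alike and ordered by their median reaction energies, each with that median and, behind it, the median of how far the bonds have come at its saddle points: this step's class, 233 steps: -44.0 kcal/mol, 27%; a propargyl Claisen-type [3,3]-sigmatropic rearrangement to an allene, 120 steps: -24.9 kcal/mol, 38%; a 1,3-dipolar cycloaddition of nitrous oxide to an alkene, 71 steps: +0.9 kcal/mol, 42%. In this step's class the bonds have come within 4 points of the class's median in eight of ten or more of the steps: so much to allow for on a next step of the class; less far the more downhill that next step is. At the more reliable ωB97M-V/def2-TZVP the median reaction energy for the 1,3-dipolar cycloaddition of nitrous oxide to an alkene would be about -5 kcal/mol in place of +0.9 kcal/mol, so over half of the steps counted for it are downhill, not uphill.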